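I start with the drawing: `C/[CH:4]=[CH:9]/[CH:5]=[CH2:7].Fc1cc(F)cc(C[CH:8]=[O:2])c1>>C[C@@H:4]1[CH:9]=[CH:5][CH2:7][C@@H:8](Cc2cc(F)cc(F)c2)[O:2]1`. The diene `[CH2:7]=[CH:5]/[CH:9]=[CH:4]/C` has a methyl group on C4 and a bare methylene end at C7. The aldehyde `[O:2]=[CH:8]Cc1cc(F)cc(F)c1` has its carbonyl at C8 and O2, and C8 carries a methylene that carries the aryl ring. Two bonds form: C7-C8 and C4-O2. So a ring of six atoms closes, with O2 in it. I mark that down.

The second member has the aldehyde `[O:2]=[CH:8]Cc1c(F)c(F)c(F)c(F)c1F`. Its diene is the same. The one change is the ring: 3,5-difluorophenyl becomes pentafluorophenyl. Where does that change sit? The ring hangs on the methylene next to C8. The methylene is no reacting atom, and neither is any ring carbon.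

What should the change do? The forecaster reasoned that an electrophilic carbonyl would drive the reaction. It expected five fluorines to pull density through the methylene out of the carbonyl. The forecaster thought C8 would then be more positive and more willing to accept density from the diene. The forecaster judged that one saturated carbon would attenuate the effect. The forecaster concluded that the pentafluorophenyl member would have the lower barrier. It also guessed a size for the gap between the two members.

Here the level is ωB97M-V/def2-TZVP//B3LYP-D3(BJ)/def2-SVP in the gas phase, energies are told in electronic energy and a barrier is measured from the separated molecules, save where something else is named. The blind forecast that the pentafluorophenyl member would have the lower barrier does not hold: the barrier in electronic energy above the separated molecules at ωB97M-V/def2-TZVP//B3LYP-D3(BJ)/def2-SVP in the gas phase for the pentafluorophenyl member, 23.3 kcal/mol, is higher than that for the 3,5-difluorophenyl member, 20.6 kcal/mol. Now the gap itself. The barrier in electronic energy above the separated molecules at ωB97M-V/def2-TZVP//B3LYP-D3(BJ)/def2-SVP in the gas phase of the pentafluorophenyl member lies 2.7 kcal/mol above that of the 3,5-difluorophenyl member. The blind forecast of 1.5 kcal/mol for the gap by which the pentafluorophenyl member would lie below the other, both barriers taken in electronic energy above the separated molecules at ωB97M-V/def2-TZVP//B3LYP-D3(BJ)/def2-SVP in the gas phase, came out 4.2 kcal/mol too large.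

I move on to each transition state. I ask about C7-C8, the bond at the carbon that carries the methylene. Then I ask about C4-O2, the bond at the carbonyl oxygen. I also want to know how evenly the two bonds form. By bond order is meant the Wiberg bond order in the IAO basis, at B3LYP-D3(BJ)/def2-SVP. The two members are about the same in the mean share of their change in bond order that the two forming bonds have made, the share of its change in bond order that C7-C8 has made, the share of its change in bond order that C4-O2 has made and the synchronicity, all at the transition state.

Where does the step end? The reaction energy in electronic energy between the separate, relaxed molecules of the two sides at ωB97M-V/def2-TZVP//B3LYP-D3(BJ)/def2-SVP in the gas phase for the 3,5-difluorophenyl member, -29.8 kcal/mol, and that for the pentafluorophenyl member, -29.7 kcal/mol, are about the same.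

One more look at the barriers. The barrier in electronic energy above the separated molecules at B3LYP-D3(BJ)/def2-SVP in the gas phase for the pentafluorophenyl member, 17.6 kcal/mol, is higher than that for the 3,5-difluorophenyl member, 15.1 kcal/mol.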